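`F[C:3]F.C[C:2](Cl)=[CH2:8]>>C[C@@:2]1(Cl)[C:3](F)(F)[CH2:8]1`

`F[C:3]F.C[C:2](F)=[CH2:8]>>C[C@@:2]1(F)[C:3](F)(F)[CH2:8]1`

One class holds both reactions shown: taken from left to right as drawn, either one is an addition of a singlet carbene to an alkene (cyclopropanation).

Same in both reactions: the left-hand side holds two molecules, the carbene with its carbon C3 carrying two fluorine atoms, and an alkene whose double bond joins C2 to the methylene end C8, with a methyl group on C2. The right-hand side is one molecule in each case, built on a three-membered ring. C3-C8 and C3-C2 are the new bonds, and they close the ring of C2, C3 and C8. C8-C2 drops to a single bond, and no bond is lost. The one changed group is the halogen on C2: a chlorine atom in the chloro member, a fluorine atom in the fluoro member. It sits on C2 on both sides, directly on an atom whose bonds change, and on the right-hand side that atom is a ring carbon shared with the methyl group.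

Reaction energies are ranked with their signs, the more negative being the lower, and not ranked at 1.0 kcal/mol or less apart; the structures of reactants and products were optimised once, at B3LYP-D3(BJ)/def2-SVP, and both levels use them; for both members the reaction energy is taken between the separate, relaxed molecules of the two sides, right-hand side less left-hand side; the four reaction energies are electronic energies, computed for the gas phase.

The chloro member's reaction energy at B3LYP-D3(BJ)/def2-SVP amounts to -51.1 kcal/mol, the fluoro member's to -48.9 kcal/mol: a difference of 2.2 kcal/mol, and the chloro member lies lower.

At ωB97M-V/def2-TZVP the chloro member shows a reaction energy of -46.0 kcal/mol, the fluoro member one of -43.6 kcal/mol; the two differ by 2.4 kcal/mol, with the chloro member the lower.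

On paper, the fluoro member's reaction forwards and the chloro member's backwards add up to an exchange, whose energy is the fluoro member's reaction energy less the chloro member's.

The shifts from B3LYP-D3(BJ)/def2-SVP to ωB97M-V/def2-TZVP are +5.1 kcal/mol (the chloro member) and +5.3 kcal/mol (the fluoro member); with its sign, the difference is +2.2 kcal/mol before and +2.4 kcal/mol after the change, 0.2 kcal/mol apart.

For 106 pairs from 78 reactions of the class, 0.4 kcal/mol is the median size of a difference's change, 5.1 kcal/mol that of a reaction energy's shift; in eight pairs out of ten the change is 0.7 kcal/mol or less; of 65 pairs with a lower member at B3LYP-D3(BJ)/def2-SVP, that member is still the lower at ωB97M-V/def2-TZVP in 54, the other one in none, and the call is too close in 11; that count includes this pair.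

If the pair is a new one of this class, take the difference at ωB97M-V/def2-TZVP to be its value at B3LYP-D3(BJ)/def2-SVP: within 0.7 kcal/mol of that value eight times out of ten; of the 65 ranked pairs the ranking survives in 54; the 0.4 kcal/mol of a difference compares with 5.1 kcal/mol for a reaction energy on its own: at least double; what is measured is the change of level, not the error of either level.

This pair: a change of 0.2 kcal/mol in the difference, within the 0.7 kcal/mol that covers eight pairs in ten; at B3LYP-D3(BJ)/def2-SVP as at ωB97M-V/def2-TZVP, the lower reaction energy belongs to the chloro member.

How often such an estimate holds was counted on some computed cases of the class; for further cases it may hold less often.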